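I start with what is drawn. The diene is `Cl/[CH:2]=[CH:6]\[CH:7]=[CH2:8]`. C2 carries the chlorine, and C8 is a plain methylene end. The partner is `O=C1C=C(F)C(=O)[CH:3]=[CH:5]1`, a six-membered ring with two carbonyl groups. C3 and C5 each bear one hydrogen, and each sits next to a carbonyl carbon. The fluorine is on the other double bond of that ring, away from the reacting atoms.

Next, the bonds. C8-C5 forms and C2-C3 forms. C7-C6 rises to a double bond. C8-C7 drops to a single bond, C6-C2 drops to a single bond, and C5-C3 drops to a single bond. The reacting atoms form a ring of six at the endo transition state. The product is `O=C1C(F)=CC(=O)[C@@H]2CC=C[C@@H](Cl)[C@H]12`.

What would one expect without numbers? The forecaster reasoned that two carbonyl groups beside the reacting double bond, helped by the distant fluorine, should keep the barrier low. It thought the chlorine on C2 would deactivate the diene somewhat and get in the way of the closing bond, so the barrier should sit a bit above that of the plain diene. For the reaction energy, the forecaster argued that trading two pi bonds for two sigma bonds should release much energy, and that the ring fusion and the chlorine would take a little of it back.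

Now I need a convention: energies are given in electronic energy at ωB97M-V/def2-TZVP//B3LYP-D3(BJ)/def2-SVP in the gas phase, unless something else is named, and a barrier is counted from the separated molecules. For this saddle point the calculation finds a barrier in electronic energy above the separated molecules at ωB97M-V/def2-TZVP//B3LYP-D3(BJ)/def2-SVP in the gas phase that comes to 18.6 kcal/mol. The blind forecast of 15.0 kcal/mol for the barrier in electronic energy above the separated molecules at ωB97M-V/def2-TZVP//B3LYP-D3(BJ)/def2-SVP in the gas phase was 3.6 kcal/mol too low. On to the reaction energy. The blind forecast of -26.0 kcal/mol for the reaction energy in electronic energy between the separate, relaxed molecules of the two sides at ωB97M-V/def2-TZVP//B3LYP-D3(BJ)/def2-SVP in the gas phase was 18.9 kcal/mol too high.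

I walk through the kinds of energy. Zero-point energy is the vibrational energy that a molecule keeps even in its lowest state. Going from electronic energy to electronic energy with zero-point energy at B3LYP-D3(BJ)/def2-SVP in the gas phase raises the barrier, counted from the separated molecules, by 1.7 kcal/mol. For the enthalpy, going from electronic energy to enthalpy at B3LYP-D3(BJ)/def2-SVP in the gas phase moves the barrier, counted from the separated molecules, by 0.9 kcal/mol, which counts as about the same. The free energy is the next stop, and there I get a barrier in free energy (harmonic, 1 atm) above the separated molecules at ωB97M-V/def2-TZVP//B3LYP-D3(BJ)/def2-SVP in the gas phase that comes to 34.2 kcal/mol. With the low modes treated differently, I find a barrier in free energy (low modes after Grimme, 1 atm) above the separated molecules at ωB97M-V/def2-TZVP//B3LYP-D3(BJ)/def2-SVP in the gas phase that comes to 34.7 kcal/mol. Changing the standard state leaves a barrier in free energy (harmonic, 1 M) above the separated molecules at ωB97M-V/def2-TZVP//B3LYP-D3(BJ)/def2-SVP in the gas phase that comes to 32.3 kcal/mol.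

Finally, the starting point. The two partners form a complex, and from it the computed climb is a barrier in electronic energy above the complex of the two partners at ωB97M-V/def2-TZVP//B3LYP-D3(BJ)/def2-SVP in the gas phase that comes to 21.7 kcal/mol.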